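Which bonds have to be made, and which broken, in `[CH:2]#[N+:5][S-:3].COC[C:4]#[N:7]>>COC[c:4]1[s:3][n:5][cH:2][n:7]1`?

The step drawn here, read from left to right, is a 1,3-dipolar cycloaddition of a nitrile sulfide to a nitrile.

Two bonds form, C2-N7 and S3-C4. No bond breaks as drawn. C2-N5 and N7-C4 both stay in place, and each is drawn as a triple bond on the left and as a ring bond on the right.

What is the nitrile sulfide? `[CH:2]#[N+:5][S-:3]` is a chain of three heavy atoms, with S3 bonded to N5 and N5 bonded to C2. N5 carries the formal plus charge and S3 the formal minus charge. C2 and S3 are the two ends of the chain, and these are the atoms that take up the new bonds.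

What sits at those two ends? C2 bears one hydrogen, and S3 bears no substituent at all.

What is the nitrile? `COC[C:4]#[N:7]` is a neutral molecule with no formal charges. Its cyano group consists of C4 and N7. N7 is the terminal atom and bears no substituent. C4 bears a methylene group, and that methylene carries a methoxy group.

How do the two molecules pair up? The carbon end of the chain goes to the nitrogen of the cyano group, and the sulfur end goes to its carbon.

What is new in the product? `COC[c:4]1[n:7][cH:2][n:5][s:3]1` has a five-membered ring of one sulfur, two nitrogens and two carbons, closed by the two new bonds, and it has no formal charges. C2 keeps its hydrogen and now stands between two nitrogens. C4 keeps the methoxymethyl side chain and now stands between sulfur and nitrogen.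

Counted from the separated molecules: electronic energies, gas phase, geometries from B3LYP-D3(BJ)/def2-SVP throughout. This step's barrier reads 2.7 kcal/mol at B3LYP-D3(BJ)/def2-SVP and 5.4 kcal/mol at B3LYP-D3(BJ)/def2-TZVP, a move by +2.7 kcal/mol. The class's own record, 32 steps computed alike: a median move of +3.0 kcal/mol, eight of ten from +2.3 kcal/mol to +3.4 kcal/mol: this step lies inside that span. What to allow for on a next step of this class computed alike: 0.7 kcal/mol around the barrier at B3LYP-D3(BJ)/def2-SVP with the class's median added, as in eight of ten or more of these steps. On this step itself 2.7 kcal/mol with the median added gives 5.7 kcal/mol, 0.3 kcal/mol from the 5.4 kcal/mol at B3LYP-D3(BJ)/def2-TZVP: within that allowance; without the median added the miss is 2.7 kcal/mol; this step is one of the 32 steps counted.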